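`c1csc([C:3]#[N+:8][O-:1])c1.C[Se][CH:5]=[CH2:4]`

Five atoms make up the ring in which the bonds of this step change: C3, N8 and O1 of one partner, C4 and C5 of the other. The step as drawn runs `c1csc([C:3]#[N+:8][O-:1])c1.C[Se][CH:5]=[CH2:4]>>C[Se][C@H:5]1[O:1][N:8]=[C:3](c2cccs2)[CH2:4]1`. As drawn, from left to right, this step is a 1,3-dipolar cycloaddition of a nitrile oxide to an alkene.

One partner is `c1csc([C:3]#[N+:8][O-:1])c1`: C3 carries the thiophene ring and is joined by a triple bond to N8, N8 bears the formal positive charge, and O1, attached to N8 by a single bond, bears the formal negative charge. The other partner is `C[Se][CH:5]=[CH2:4]`: C5 carries the selenium atom with its methyl group, and C4 is the methylene end of the double bond. In the product, `C[Se][C@H:5]1[O:1][N:8]=[C:3](c2cccs2)[CH2:4]1`, C3 is joined to C4 and O1 to C5, and a five-membered ring closes, with the thiophene ring on C3 and the selenium atom on C5. C3-C4 and O1-C5 are the two bonds that form. C4-C5 drops to a single bond, and C3-N8 is drawn as a double bond in the product, where the formal charges on N8 and O1 are gone. What the drawing leaves open is the energy along the path and the order of events in these bonds.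

In what follows, energies are given in electronic energy at B3LYP-D3(BJ)/def2-SVP in the gas phase and a barrier is counted from the complex of the two partners, unless something else is named. Likewise, by bond order is meant the Wiberg bond order in the IAO basis, by charge the IAO charge.

The distances to follow are those of C3-C4 and O1-C5. In the calculation, once 24% of the stretch of the path in which the bonds change lies behind, the electronic energy at B3LYP-D3(BJ)/def2-SVP in the gas phase has come to 14.4 kcal/mol above the complex of the two partners; C3-C4 measures 2.22 Å (bond order 0.26), O1-C5 measures 2.53 Å (0.15).

Where does the transition state lie? The transition state lies at 28% of the stretch of the path in which the bonds change. How high does the calculation place this saddle point? The computed profile has a barrier of 14.6 kcal/mol at B3LYP-D3(BJ)/def2-SVP in the gas phase, in electronic energy, above the complex of the two partners. Beside it stands a barrier of 17.4 kcal/mol at ωB97M-V/def2-TZVP//B3LYP-D3(BJ)/def2-SVP in the gas phase, in electronic energy, above the complex of the two partners. How far have the two forming bonds come at the transition state? The two forming bonds have made 25% of their change in bond order at the transition state, on average: by that measure (under 40% early, over 60% late) it is early; where it lies on the way, in per cent of the stretch, is another measure.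

Do C3-C4 and O1-C5 change together or one after the other? Along the path C3-C4 changes before O1-C5. In the calculation, C3-C4 reaches half of its change at 38% of the stretch of the path in which the bonds change, and O1-C5 reaches half of its change at 60% of that stretch. The path runs in one stage.

The atoms to look at next are O1 and C5, with C3 and C4 beside them. Once 97% of the stretch of the path in which the bonds change lies behind, the electronic energy at B3LYP-D3(BJ)/def2-SVP in the gas phase has come to 29.2 kcal/mol below the complex of the two partners; C3-C4 measures 1.54 Å (bond order 0.97), O1-C5 measures 1.62 Å (0.83). The path goes on beyond the point at 97% of that stretch: the energy there is still 7.9 kcal/mol above the minimum at the product end of the path. The step as a whole has a reaction energy of -37.1 kcal/mol at B3LYP-D3(BJ)/def2-SVP in the gas phase, in electronic energy, between the minima at the two ends of the path. With the geometries unchanged, a better level, ωB97M-V/def2-TZVP, gives this step a reaction energy of -46.6 kcal/mol.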